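In `[H]/[O+:5]=[C-:8]/[OH:7].CC(O)C[CH2:2]O>>CC(O)C[CH:2](O)[CH:8]([OH:7])[OH:5]`, the bonds C8-H2 and C8-C2 have to be made and the bond C2-H2 has to be broken. On the left side, C8 carries two oxygens, O5 and O7, and no hydrogen. A double bond is drawn to O5, with a formal negative charge on C8 and a formal positive charge on O5. C2 is the end carbon of a chain of four carbons and bears a hydroxyl group and H2, and a second hydroxyl group stands further along the chain. On the right side, C8 holds the former H2, C2, O5 and O7 by single bonds, and the formal charges are gone. C8-O5 drops to a single bond. H2 thus passes from C2 to the carbon that becomes attached to C2, and the chain grows from four carbons to five. The saddle point of this step and the minima on both sides were optimised at B3LYP-D3(BJ)/def2-SVP in the gas phase. At the saddle point, three of the five named atoms form a ring, and a bond that changes lies outside it. Single points at B3LYP/def2-SVP and ωB97M-V/def2-TZVP were then taken on those geometries. How high is the barrier of this step at each of the three levels, and what separates one level from another? Energies are given in electronic energy at B3LYP-D3(BJ)/def2-SVP in the gas phase, unless something else is named, and a barrier is counted from the separated molecules. The dispersion term comes first. At B3LYP-D3(BJ)/def2-SVP, in electronic energy, the D3(BJ) dispersion term lowers the barrier, counted from the separated molecules, by 6.0 kcal/mol. What does ωB97M-V/def2-TZVP do to the same barrier? Set against B3LYP-D3(BJ)/def2-SVP, ωB97M-V/def2-TZVP//B3LYP-D3(BJ)/def2-SVP raises the barrier, counted from the separated molecules, by 15.6 kcal/mol, both in electronic energy in the gas phase. Now the barriers themselves. On the geometries optimised at B3LYP-D3(BJ)/def2-SVP, the saddle point's and those of the minima on both sides, the barrier in electronic energy above the separated molecules in the gas phase comes to 24.3 kcal/mol at B3LYP-D3(BJ)/def2-SVP, 30.3 kcal/mol at B3LYP/def2-SVP and 39.9 kcal/mol at ωB97M-V/def2-TZVP.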